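Let us begin at the board with what is drawn. The first partner is `N#CC[C:3](CC#N)=[S+:4][O-:1]`. Its C3 carries two cyanomethyl groups and is drawn with a double bond to S4; S4 bears a formal positive charge and O1 a formal negative charge. Neither cyano group sits on a reacting atom: each is joined to C3 through a methylene group. The second partner is `CO[C:9]#[C:7]C`. A triple bond joins C7 and C9; C9 carries the methoxy group and C7 the methyl group. We write the whole step on the board: `N#CC[C:3](CC#N)=[S+:4][O-:1].CO[C:9]#[C:7]C>>CO[C:9]1=[C:7](C)[C:3](CC#N)(CC#N)[S:4][O:1]1`.

The step drawn here, read from left to right, is a 1,3-dipolar cycloaddition of a sulfine (a thiocarbonyl oxide) to an alkyne.

Reading across the arrow, C3 meets the methyl-bearing carbon C7, and O1 meets the methoxy-bearing carbon C9. C3-C7 forms and O1-C9 forms, which makes two new bonds. C3-S4 drops to a single bond, and C7-C9 is drawn double on the right. The molecule on the right holds a five-membered ring. Going round it, we pass C3, C7, C9, O1 and S4. The formal charges on S4 and O1 are gone there, and C9 now carries two oxygens, the methoxy oxygen and O1.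

What stays open is how the path runs, and we take that in order along it. We need a convention for the numbers: here the level is B3LYP-D3(BJ)/def2-SVP in the gas phase, energies are told in electronic energy and a barrier is measured from the complex of the two partners, save where something else is named. Charges are IAO charges and bond orders are Wiberg bond orders in the IAO basis. The path runs in one stage.

Two labels are enough to follow along the way, C3-C7 and O1-C9. We read their lengths and bond orders at a point on the way up to the transition state. Once 25% of the stretch of the path in which the bonds change lies behind, the electronic energy at B3LYP-D3(BJ)/def2-SVP in the gas phase has come to 15.6 kcal/mol above the complex of the two partners; C3-C7 measures 2.15 Å (bond order 0.36), O1-C9 measures 2.69 Å (0.13).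

Where does the transition state lie? The transition state comes at 28% of the stretch of the path in which the bonds change.

How high is it? The calculation finds a barrier that comes to 15.7 kcal/mol above the complex of the two partners, in electronic energy at B3LYP-D3(BJ)/def2-SVP in the gas phase. Right beside it stands a barrier that comes to 24.0 kcal/mol above the complex of the two partners, in electronic energy at ωB97M-V/def2-TZVP//B3LYP-D3(BJ)/def2-SVP in the gas phase.

How far have the two forming bonds come at that saddle point? At the transition state the two forming bonds stand, on average, at 28% of their change in bond order; under 40% counts as early and over 60% as late, so it is early; the per cent of the stretch measures something else, the place on the way.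

Do they change together or one after the other? Along the path O1-C9 lags behind C3-C7. C3-C7 is half changed at 32% of the stretch of the path in which the bonds change, and O1-C9 is half changed at 69% of that stretch.

Our eyes go back to the same two labels, C3-C7 and O1-C9, at a point beyond the transition state. Once 51% of the stretch of the path in which the bonds change lies behind, the electronic energy at B3LYP-D3(BJ)/def2-SVP in the gas phase has come to 4.6 kcal/mol above the complex of the two partners; C3-C7 measures 1.66 Å (bond order 0.85), O1-C9 measures 2.40 Å (0.32).

The path goes on beyond the point at 51% of that stretch: the energy there is still 67.6 kcal/mol above the minimum at the product end of the path. The calculation gives a reaction energy of -63.0 kcal/mol between the minima at the two ends of the path, in electronic energy at B3LYP-D3(BJ)/def2-SVP in the gas phase. A basis as small as def2-SVP describes oxidised sulfur poorly. With the geometries unchanged, a better level, ωB97M-V/def2-TZVP, gives this step a reaction energy of -56.9 kcal/mol.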